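Which groups sit on the reacting atoms? `C/[CH:3]=[CH:7]\N` carries a methyl group on C3 and an amino group on C7, and these two carbons share the double bond. `N[CH:1]=[O:5]` has a double bond between C1 and O5, and C1 bears an amino group and a hydrogen. That hydrogen is called H1 where it takes part, after the carbon that bears it in `N[CH:1]=O`.

Which bonds does each channel make or break? The two molecules can combine in three ways. Channel 2 is drawn as `C/[CH:3]=[CH:7]\N.N[CH:1]=[O:5]>>C[CH:3]1[O:5][CH:1](N)[CH:7]1N`. Here C7-C1 and C3-O5 form, C7-C3 drops to a single bond and C1-O5 drops to a single bond. Channel 3 is drawn as `C/[CH:3]=[CH:7]\N.N[CH:1]=[O:5]>>C[CH:3]1[C@H:1](N)[O:5][C@H:7]1N`. Here C3-C1 and C7-O5 form, the same four atoms paired the other way round, and C7-C3 and C1-O5 each drop to a single bond. Channel 1 is drawn as `C/[CH:3]=[CH:7]\N.N[CH:1]=O>>C[CH2:3][CH:7](N)[C:1](N)=O`. Here C7-C1 and C3-H1 form, C1-H1 breaks and C7-C3 drops to a single bond, while the product keeps its carbon-oxygen double bond. At each saddle point the reacting atoms form a ring of four atoms.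

What would one expect from these structures? The forecaster reasoned that the nitrogen lone pair on C7 would push electron density onto C3. It reasoned that C3 would be the nucleophilic end and that C7 could bear positive character. It thought that C1 would be electron poor and that O5 would be electron rich. The forecaster expected channel 3 to have the lowest barrier because each forming bond would run with the charge flow. The forecaster expected a clearly higher barrier for channel 2 because C7 would meet C1 as two electron-poor centres and C3 would meet O5 as two electron-rich centres. It expected channel 1 to have the highest barrier of the three because it would join the same mismatched pair and would also have to cleave C1-H1.

Unless something else is named, an energy here is an electronic energy at B3LYP-D3/TZVP in the gas phase, and a barrier is counted from the separate reactants, each as the data set optimised it on its own. The energies are the RGD1 data set's own, at B3LYP-D3/TZVP; the set assigned each saddle point to its reaction with a trained classifier and reports no path followed from any of them at a DFT level; bond orders and charges are ours, at B3LYP-D3(BJ)/def2-SVP on the data set's geometries. The blind forecast that the barriers would rise in the order channel 3, channel 2 and channel 1 holds: in rising order of the barrier in electronic energy at B3LYP-D3/TZVP in the gas phase (above the separate reactants, each as the data set optimised it on its own): channel 3, 44.4 kcal/mol; channel 2, 64.4 kcal/mol; channel 1, 74.3 kcal/mol.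

By bond order is meant the Wiberg bond order in the IAO basis, at B3LYP-D3(BJ)/def2-SVP on the data set's geometries. What does this measure say of each saddle point? On channel 2: C7-C1 has made 50% of its change in bond order at the transition state of channel 2, and C3-O5 has made 38% of its change in bond order. The two forming bonds have made 44% of their change in bond order on average.

And in the optimised structure for channel 3? There C3-C1 has made 77% of its change in bond order at the transition state of channel 3, and C7-O5 has made 15% of its change in bond order. C3-C1 is further along than C7-O5 at the transition state of channel 3. The two forming bonds have made 46% of their change in bond order on average at the transition state of channel 3.

Channel 1 has three such bonds to report: C3-H1 has made 27% of its change in bond order at the transition state of channel 1, C7-C1 has made 72% of its change in bond order, and C1-H1 has made 33% of its change in bond order. At the transition state of channel 1, C3-H1 is less advanced than C7-C1, and C7-C1 is further along than C1-H1 at the transition state of channel 1. The three forming and breaking bonds have made 44% of their change in bond order on average at the transition state of channel 1.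

How do the barriers of the channels stand to each other? The barrier in electronic energy at B3LYP-D3/TZVP in the gas phase (above the separate reactants, each as the data set optimised it on its own) of channel 3 lies 20.0 kcal/mol below that of channel 2. No winner is named among these channels: the data set holds further channels from this reactant that are not told here. Beside channel 1, the barrier in electronic energy at B3LYP-D3/TZVP in the gas phase (above the separate reactants, each as the data set optimised it on its own) of channel 3 lies 29.9 kcal/mol below that of channel 1.

What do the two sides of each reaction come to? In the calculation, in rising order of the reaction energy in electronic energy at B3LYP-D3/TZVP in the gas phase (between the molecules of the two sides, each as the data set optimised it on its own): channel 1, -23.5 kcal/mol; channel 3, 9.0 kcal/mol; channel 2, 14.6 kcal/mol. Does the reaction energy go along with the barrier here? Among the three channels, in two of the three pairs that differ in both, the lower barrier in electronic energy at B3LYP-D3/TZVP in the gas phase goes with the higher reaction energy, in the other one with the lower: the two do not go one way together.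

The saddle points come next. Where does each one sit between its two sides? The transition state is central in all three channels. How even are the changes at each of them? On that measure, in rising order of the synchronicity at the transition state: channel 3, 0.33; channel 1, 0.68; channel 2, 0.86.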